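Across `COC(=O)[C:7](S(C)(=O)=O)=[N+:3]=[N-:9].c1cc([C:2]#[CH:8])ccn1>>COC(=O)[C@@:7]1(S(C)(=O)=O)[N:3]=[N:9][CH:8]=[C:2]1c1ccncc1` the bonds that have to be made are C7-C2 and N9-C8, and the bonds that have to lose bond order as drawn are C7-N3 and C2-C8. The step drawn here, read from left to right, is a 1,3-dipolar cycloaddition of a diazo compound to an alkyne. The diazo compound is `COC(=O)[C:7](=[N+:3]=[N-:9])S(C)(=O)=O`. Its carbon C7 bears no hydrogen: it carries the methyl ester group, joined through the carbonyl carbon, and the methylsulfonyl group, joined through sulfur, and it is double-bonded to N3. N3 bears the formal positive charge and is double-bonded to the terminal nitrogen N9, which bears the formal negative charge. The alkyne is `[CH:8]#[C:2]c1ccncc1`, a terminal alkyne on a six-membered pyridine ring. C2 is the internal alkyne carbon, bonded to the ring carbon opposite the ring nitrogen. C8 is the terminal alkyne carbon and bears the one hydrogen of the alkyne unit. The triple bond C2-C8 joins these two carbons. The two ends of the diazo unit meet the alkyne in one orientation as drawn: C7 bonds to C2, the carbon with the pyridine ring, and N9 bonds to C8, the carbon with the hydrogen. N3, the central atom of the diazo unit, gains no new partner. C7-N3 drops to a single bond, and C2-C8 passes from triple to double. The product, `COC(=O)[C@@:7]1(S(C)(=O)=O)[N:3]=[N:9][CH:8]=[C:2]1c1ccncc1`, holds a new five-membered ring of C7, N3, N9, C8 and C2, and both formal charges are gone. C7 is now a stereocentre, drawn with one configuration, and bears the ester group, the sulfonyl group, N3 and C2. Counted from the separated molecules: electronic energies, gas phase, geometries from B3LYP-D3(BJ)/def2-SVP throughout. Between B3LYP-D3(BJ)/def2-SVP and B3LYP-D3(BJ)/def2-TZVP this step's barrier moves by +5.7 kcal/mol: from 13.2 kcal/mol to 18.9 kcal/mol. That move has a median of +2.8 kcal/mol in its class (226 steps computed alike) and runs from +1.8 kcal/mol to +4.6 kcal/mol in eight of ten: this step lies over the upper end of that span. The barrier at B3LYP-D3(BJ)/def2-SVP with the class's median added came within 1.8 kcal/mol of the barrier at B3LYP-D3(BJ)/def2-TZVP in eight of ten or more of these steps: allow for as much on a next step of the class. This step's own sum, 16.0 kcal/mol, misses its barrier at B3LYP-D3(BJ)/def2-TZVP by 2.9 kcal/mol: more than the allowance.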